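Which bond forms in the step `CC1(Oc2c(c(O)[c:5]c(c2C(C(C)C)=O)OC[CH:9]=[CH2:2])C[C@H]2[C@H]1CC[C@]2(O)C)C>>C1[C@H:9]([CH2:2])[c:5]2c(c3c(c(C(C(C)C)=O)c2O1)OC(C)([C@H]1[C@@H]([C@@](CC1)(O)C)C3)C)O`, what are the bond lengths at its transition state, and how high is its barrier?

In the reactant, C5 is a ring carbon that carries the unpaired electron and no hydrogen. One ring neighbour of C5 bears the hydroxy group and the other bears the allyloxy group, and the ketone group sits on the next ring carbon beyond the allyloxy group. The allyloxy oxygen is joined through a methylene group to C9, and C9 is double-bonded to the terminal carbon C2. The drawing shows a closure of a five-membered ring by an aryl radical on an allyl group. The new bond is C9-C5, to the inner carbon of the double bond. The ring that closes holds C5, C9, the methylene carbon, the oxygen and the ring carbon that carries this oxygen. C2-C9 turns into a single bond, and in the product C2 is a methylene end with the unpaired electron.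

How far apart are C9 and C5 in the transition structure, and what length does C2-C9 have there? The computed saddle point has a C9-C5 length of 2.33 Å in the transition structure and a C2-C9 distance of 1.35 Å at the transition state. For comparison, the reactant has C2-C9 of length 1.32 Å at the start of the path. The product has C9-C5 at 1.51 Å at the path's end and a C2-C9 distance of 1.48 Å at the product end of the path.

How high is the climb to this transition state? For the energies, the measure is gas-phase electronic energy, from the minimum at the start of the path. The origin of the energies and coordinates is OrbMol v2, which is a neural network potential. The calculation gives the step a barrier of 1.5 kcal/mol. Where does the step finish in energy? The ring closure has a reaction energy that comes to -35.9 kcal/mol from start to end of the path. The path was traced from one initial conformer. The potential aims to copy ωB97M-V/def2-TZVPD.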